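Does either of the two new bonds run on ahead of the other by the top of the climb, when this azide meets this alkene? Start with the drawing: `Fc1c(F)c(F)c([N:8]=[N+:7]=[N-:2])c(F)c1F.C/[CH:9]=[CH:5]/[N+](=O)[O-]>>C[C@@H:9]1[N:8](c2c(F)c(F)c(F)c(F)c2F)[N:7]=[N:2][C@H:5]1[N+](=O)[O-]`. As drawn, from left to right, this step is a 1,3-dipolar cycloaddition of an azide to an alkene. Partner A is `[N-:2]=[N+:7]=[N:8]c1c(F)c(F)c(F)c(F)c1F`, which bears N2, N7 and N8, and partner B is `C/[CH:9]=[CH:5]/[N+](=O)[O-]`, which bears C5 and C9.

Partner A has a chain of three nitrogens, N8, N7 and N2, with N8 bonded to a benzene ring that carries five fluorines. N2 is the bare end of that chain. In partner B, C9 carries the methyl group, C5 carries the nitro group, and a double bond joins the two carbons. Reading across to the product, N8-C9 forms, N2-C5 forms, and C9-C5 and N7-N8 each drop to a single bond. The product ring has five members: three nitrogens and two carbons. The fluorinated ring stays on N8, the methyl group on C9 and the nitro group on C5. So the two new bonds join different neighbours: N8-C9 links the nitrogen bearing the fluorinated ring to the carbon bearing the methyl group, and N2-C5 links the bare nitrogen end to the carbon bearing the nitro group. What does that difference do at the saddle point? How long are the two bonds there, how far has each come, and where between the starting pair and the ring does the saddle point stand?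

The calculation holds the partners apart at 2.06 Å for N8-C9 and 2.15 Å for N2-C5 at the transition state. In the finished ring they end as an N8-C9 distance of 1.48 Å at the product end of the path and an N2-C5 distance of 1.48 Å. Distance is one measure, and bond order is another. By bond order is meant the Wiberg bond order in the IAO basis, by charge the IAO charge, at B3LYP-D3(BJ)/def2-SVP. On that count the partners are joined by N8-C9 with a bond order of 0.37 at the transition state and N2-C5 with a bond order of 0.35. As for progress, N8-C9 has made 39% of its change in bond order, and N2-C5 has made 35% of its change in bond order. N8-C9 and N2-C5 are about equally far along at the transition state. The old bonds inside the partners come with C9-C5 with a bond order of 1.44 at the transition state and N2-N7 with a bond order of 2.15. Along the path the bonds change in one stage, and the saddle point is early.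

How much energy does this take? Energies are given in electronic energy at ωB97M-V/def2-TZVP//B3LYP-D3(BJ)/def2-SVP in the gas phase and a barrier is counted from the complex of the two partners, unless something else is named. The step needs a 22.5 kcal/mol barrier above the complex of the two partners, in electronic energy at ωB97M-V/def2-TZVP//B3LYP-D3(BJ)/def2-SVP in the gas phase.

What does it cost to bend each partner into shape for that point? The electronic distortion energy of partner A at B3LYP-D3(BJ)/def2-SVP in the gas phase, 21.9 kcal/mol, is larger than that of partner B, 9.4 kcal/mol. Set against the attraction between them, the 21.9 kcal/mol of electronic energy to distort partner A, the 9.4 kcal/mol of electronic energy to distort partner B and the electronic interaction energy of -20.6 kcal/mol between them add up to the barrier of 10.7 kcal/mol in electronic energy above the separated molecules at B3LYP-D3(BJ)/def2-SVP in the gas phase.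

And where does the step end? The ring comes out with a -20.3 kcal/mol reaction energy between the minima at the two ends of the path, in electronic energy at ωB97M-V/def2-TZVP//B3LYP-D3(BJ)/def2-SVP in the gas phase.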